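Nothing gets believed here until the structures have been read. The pyridine ring of `CC(=O)c1c[n:4]cc(C(C)=O)c1` has six atoms and carries two acetyl groups. Its nitrogen, N4, bears no substituent. The two ring carbons beside N4 carry hydrogen only, and each acetyl group stands on the ring carbon next to one of those. In the peracid `C[C:5](=[O:2])[O:1][OH:8]`, O8 carries H8 and is bonded to O1; O1 is bonded to C5, and C5 bears a methyl group and the doubly bonded O2. The whole step as drawn is `CC(=O)c1cc(C(C)=O)c[n:4]c1.C[C:5](=[O:2])[O:1][OH:8]>>CC(=O)c1cc(C(C)=O)c[n+:4]([O-:8])c1.C[C:5]([OH:2])=[O:1]`. The step drawn here, read from left to right, is an oxidation of a pyridine at nitrogen to its N-oxide by a peracid.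

Reading across the arrow, N4-O8 and H8-O2 form, while O8-H8 and O8-O1 break. O1-C5 rises to a double bond and C5-O2 drops to a single bond. So O8 passes from O1 to N4, and H8 passes from O8 to O2. The drawing stops there. Distances and energies come from the calculation.

Every bond named here gets checked in numbers, and the bond orders are of Wiberg's kind, in the IAO basis. What follows is electronic energy at B3LYP-D3(BJ)/def2-SVP in the gas phase, with each barrier counted from the complex of the two partners, wherever nothing else is named.

How do N4, O1 and H8 stand around O8 at the first point worth checking? Once 50% of the stretch of the path in which the bonds change lies behind, the electronic energy at B3LYP-D3(BJ)/def2-SVP in the gas phase has come to 26.7 kcal/mol above the complex of the two partners; N4-O8 measures 1.79 Å (bond order 0.50), H8-O2 measures 1.55 Å (0.19), O8-H8 measures 1.02 Å (0.67), O8-O1 measures 1.90 Å (0.44).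

Where does the transition state lie? 51% of the stretch of the path in which the bonds change lies before the transition state. The four forming and breaking bonds have made 33% of their change in bond order at the transition state, on average: by that measure (under 40% early, over 60% late) it is early; where it lies on the way, in per cent of the stretch, is another measure.

How high is that saddle point? The calculation finds a 26.7 kcal/mol barrier in electronic energy above the complex of the two partners at B3LYP-D3(BJ)/def2-SVP in the gas phase. Beside it stands a 32.2 kcal/mol barrier in electronic energy above the complex of the two partners at ωB97M-V/def2-TZVP//B3LYP-D3(BJ)/def2-SVP in the gas phase.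

Do the bonds change together or one after the other? Along the path O8-O1 changes before N4-O8. Is O8-H8 keeping pace with O8-O1? Along the path O8-H8 lags behind O8-O1. And set against N4-O8? Along the path N4-O8 changes before O8-H8. Along the path the bonds change in one stage.

Now H8, the atom that O8 and O2 both bond to on one side of the arrow or the other: which of the two holds it at the next point? Once 76% of the stretch of the path in which the bonds change lies behind, the electronic energy at B3LYP-D3(BJ)/def2-SVP in the gas phase has come to 21.0 kcal/mol above the complex of the two partners; N4-O8 measures 1.57 Å (bond order 0.83), H8-O2 measures 1.41 Å (0.32), O8-H8 measures 1.12 Å (0.55), O8-O1 measures 2.12 Å (0.16). The point at 76% of that stretch is not the path's end: its energy stands 53.9 kcal/mol above the minimum at the product end of the path. For the step as a whole, the calculation arrives at a -32.9 kcal/mol reaction energy in electronic energy between the minima at the two ends of the path at B3LYP-D3(BJ)/def2-SVP in the gas phase.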